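`O([C@H]1[C@@]2(C)[C@H]3[C@@]([C@@H](C)[C@H](O)[C@](C)(C=C)C1)(CC[C@H]2C)CCC3=O)C(=O)CSc1cnc[c:3](c1)[NH:7][C:6]([CH2:1][N:2](C)C)=[O:5]`

The skeleton joins a five-membered ketone ring, a six-membered ring and an eight-membered ring, all sharing a single carbon-carbon bond, with the six- and eight-membered rings sharing one further bond. The eight-membered ring carries a vinyl group, a hydroxyl group and an ester oxygen. From that oxygen an acyl chain runs through a methylene and a sulfur to a pyridine ring, where the sulfur and the amide nitrogen N7 sit with one ring carbon between them.

`O([C@H]1[C@@]2(C)[C@H]3[C@@]([C@@H](C)[C@H](O)[C@](C)(C=C)C1)(CC[C@H]2C)CCC3=O)C(=O)CSc1cnc[c:3](c1)[NH:7][C:6]([CH2:1][N:2](C)C)=[O:5]`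

On the pyridine, C3 holds N7, and N7 holds H7 and the carbonyl carbon C6. C6 bears O5 and continues through the methylene C1 to the dimethylamino nitrogen N2. The moving part is C6-N7. The motion is a turn around the carbon-nitrogen bond of an N-aryl amide. H7 and C3 trade places: H7 is on the side of O5 in the first minimum, C3 in the second minimum. OrbMol v2 (a neural network potential) provided energies and coordinates.

The forecaster had the kind of step, the drawing and a short note on the start, and no number. It reasoned that the start was the less favoured amide form, with the pyridine ring crowding the aminomethyl arm on C1 and the dipoles poorly matched. It judged the end clearly downhill, adding the ordinary amide preference to a hydrogen-bonded contact from H7 to N2, with a neighbouring ring hydrogen sitting near O5. It took the barrier to be the price of breaking the conjugation between the N7 lone pair and the carbonyl, and it reasoned that the electron-poor pyridine ring, already drawing on that lone pair, cut the price below that of an ordinary secondary amide. Counted from the higher start form, the climb came out well short of the one from the stable end, which also had to pay for the lost hydrogen bond. It treated the distant terpenoid ester as a spectator, barring a fortuitous fold. At the saddle point it pictured N7 pyramidalizing and C6-N7 stretching as its partial double-bond character went.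

Here is what the calculation gave. Gas-phase electronic energy is meant, measured from the first minimum, if nothing else is said. The path crosses an 11.2 kcal/mol barrier in electronic energy. The path started from a single initial conformer. The guess for the barrier in electronic energy, 13.0 kcal/mol, was 1.8 kcal/mol too high. The thermal correction gives a free energy barrier of 10.9 kcal/mol at 298 K and one atmosphere (low modes treated after Grimme). The end lies 4.6 kcal/mol below the start in electronic energy, and in free energy at 298 K the end lies at -3.7 kcal/mol against the start. For end minus start in electronic energy the forecast stood at -6.5 kcal/mol, 1.9 kcal/mol too low. The profile also holds a return barrier of 15.8 kcal/mol in electronic energy.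

Now the saddle point in detail. At the saddle point C6-N7 reads 1.45 Å; it is 1.38 Å in the first minimum and 1.38 Å in the second minimum. The guess for the axis at the transition state, 1.44 Å, turned out 0.01 Å too short. The total of the bond angles around N7 reads about 345° at the saddle, against 359° in the first minimum and 357° in the second minimum. Just one of the two ways over the top was calculated. C6-O5 passes from 1.21 Å in the first minimum to 1.20 Å in the transition state and to 1.21 Å in the second minimum. C6-C1 passes from 1.53 Å through 1.51 Å at the transition state to 1.53 Å. At the saddle point both groups on N7 lean toward O5, one on each face of the carbonyl plane.

Then the dihedrals. The dihedral angle O5-C6-N7-H7 reads 74° in the transition state, against about 0° in the first minimum and about -175° in the second minimum. The torsion O5-C6-N7-C3 is about -165° in the first minimum, -61° at the saddle point and about -15° in the second minimum. C3-N7 turns as well on the way, and a turn about C6-C1 comes with the motion. The dihedral angle N7-C6-C1-N2 is about -145° in the first minimum, -177° at the transition state and about 180° in the second minimum. The guess of a hydrogen bond from H7 to N2 did not hold for this end conformer, where N2 lies anti to N7. OrbMol v2 approximates ωB97M-V/def2-TZVPD.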